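One starting structure, `CC(=O)N(C)[C:4]([CH2:5][O:8][CH:6]=[CH2:1])=[CH2:2]`, leads along two rival paths to one product, `CC(=O)N(C)[C:4](=[CH2:5])[CH2:2][CH2:1][CH:6]=[O:8]`. The bonds that change are the same on both paths; what differs is the shape of the transition state, a chair on one path and a boat on the other. The change itself is `CC(=O)N(C)[C:4]([CH2:5][O:8][CH:6]=[CH2:1])=[CH2:2]>>CC(=O)N(C)[C:4](=[CH2:5])[CH2:2][CH2:1][CH:6]=[O:8]`.

The drawn reactant can be read atom by atom. O8 bridges C5 and C6, and C6 carries the methylene end C1 through a double bond. C4 is bonded to C5, carries the methylene end C2 through a double bond, and bears a nitrogen that has a methyl group and an acetyl group. The chain that joins C1 to C2 runs through C6, O8, C5 and C4, and these six atoms make up the ring of the transition state on either path.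

Comparing the two drawn structures gives the full set of changes. The new bond C1-C2 forms, and O8-C5 breaks. C6-O8 rises to a double bond, which gives an aldehyde group at C6, and C5-C4 rises to a double bond, which gives a new methylene end at C5. C1-C6 and C4-C2 each drop to a single bond.

Three questions are open. How far have the two changing single bonds come at each transition state? How high is each barrier? What sets the chair and the boat apart? For the analysis of these bonds, bond orders are Wiberg bond orders in the IAO basis and charges are IAO charges, at B3LYP-D3(BJ)/def2-SVP.

Along the chair path, the optimised structure has 2.39 Å for C1-C2 and 1.91 Å for O8-C5 at the chair transition state. Along the boat path, the corresponding saddle point has 2.45 Å for C1-C2 and 1.95 Å for O8-C5 at the boat transition state.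

Now the energies: energies are given in electronic energy at ωB97M-V/def2-TZVP//B3LYP-D3(BJ)/def2-SVP in the gas phase, unless something else is named, and a barrier is counted from the reactant at its lowest located minimum. Both paths start from one reactant, which gives the two barriers a common reference. Going from the chair path to the boat path raises the barrier in electronic energy above the reactant at its lowest located minimum at ωB97M-V/def2-TZVP//B3LYP-D3(BJ)/def2-SVP in the gas phase by 4.1 kcal/mol, from 33.9 kcal/mol to 38.0 kcal/mol. In the calculation, the chair path is favoured over the boat path, of the paths computed. For the overall step, the reaction energy in electronic energy between the separate, relaxed molecules of the two sides at ωB97M-V/def2-TZVP//B3LYP-D3(BJ)/def2-SVP in the gas phase on the chair path, -18.6 kcal/mol, and that on the boat path, -18.6 kcal/mol, are about the same.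

What, then, separates the two saddle points? The new bond is the place to begin: C1-C2 at the chair transition state, 2.39 Å, is shorter than that bond at the boat transition state, 2.45 Å. For the bond that breaks, O8-C5 at the chair transition state, 1.91 Å, is shorter than that bond at the boat transition state, 1.95 Å.

Which of the two bonds has come further on each path? At the chair transition state, O8-C5 is further along than C1-C2, and at the boat transition state, C1-C2 is less advanced than O8-C5.

Where does each saddle point stand on the way from reactant to product? The chair transition state is early, whereas the boat transition state is central.

The charges on the reacting atoms are a further point of comparison: the two paths are about the same in the charge on C1, the charge on O8, the charge on C5 and the charge on C2, all at the transition state.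

A second pair of barriers comes from the method that supplied the geometries: the barrier in electronic energy above the reactant at its lowest located minimum at B3LYP-D3(BJ)/def2-SVP in the gas phase on the boat path, 32.2 kcal/mol, is higher than that on the chair path, 28.8 kcal/mol.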